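`Clc1ncnc2c1ncn2[C@H]1C[C@H]2C[C@@H]1C[C:6]2=[O:3].[RuH2:4]<-1<-2(<-[C-]#[O+])<-[NH:1](CC[P]2(C)C)CC[P]1(C)C`

Next to the metal sit a pair of hydrides, H4 being the one to watch, plus the amine nitrogen N1 with its H1. Here is the step: `Clc1ncnc2c1ncn2[C@H]1C[C@H]2C[C@@H]1C[C:6]2=[O:3].[RuH2:4]<-1<-2(<-[C-]#[O+])<-[NH:1](CC[P]2(C)C)CC[P]1(C)C>>Clc1ncnc2c1ncn2[C@H]1C[C@H]2C[C@@H]1C[C@H:6]2[O-:3].[RuH+:4]<-1<-2(<-[P](C)(C)CC[NH:1]1CC[P]2(C)C)<-[C-]#[O+]`.

In the starting complex Ru4 holds carbon monoxide and an amine pincer with two dimethylphosphino arms. At the start the two drawn molecules make up a single complex. The change drawn is a hydride transfer from ruthenium to a carbonyl carbon, which gives an ion pair. By the drawing, C6-H4 forms while Ru4-H4 breaks. Coordinates and energies are those of a neural network potential, OrbMol v2. The partner is a ketone, with O3 on C6 in a bridged bicyclic frame, and a chlorinated ring group hangs off the far side of that frame.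

The forecaster had the structures, the type of step, the method and a remark on the start, but no number. The forecaster judged H4 to be loosely held and very hydridic, with a strong donor opposite it, and it reasoned that carbon monoxide tempered this only slightly while the electron-rich phosphine arms made up the loss and their little methyl groups left the metal open. It expected H1 on N1 to hold O3 throughout as the key stabiliser, for the gas phase offered nothing else to keep the growing charges together, and it pictured an outer-sphere step in which no proton moved. It reasoned that the strained frame made C6 more electrophilic than an open-chain ketone, since pyramidalising that carbon relieved some angle strain, and it gave the electron-poor chlorinated group only a remote pull. It judged that separating the charges cost energy, yet it expected the tight hold of N1-H1 on the alkoxide, and a partial bridge from the hydride to the vacant site on the cationic metal, to leave the end only a little uphill. The forecaster therefore expected an easy climb and a saddle point lying somewhat late, given that uphill energy.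

OrbMol v2 approximates ωB97M-V/def2-TZVPD, and a small network taught at this level on like steps corrected the electronic energies. Now the outcome. Counting starts at the starting form, with gas-phase electronic energy. This step has a barrier of 5.7 kcal/mol. The barrier starts from a single conformer and arrangement of the partners, and a lower one is not ruled out. The guess for the barrier, 10.5 kcal/mol, lay 4.8 kcal/mol too high. The end lies 1.2 kcal/mol above the start, which leaves a return barrier of 4.5 kcal/mol. On end minus start the forecaster said 5.0 kcal/mol, which is 3.8 kcal/mol too high. Note to self: electronic energies hold no zero-point energy, and a hydrogen moves in this step.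

On to geometry, starting with the hydrogen in transit. C6-H4 is 1.66 Å at the top of the barrier. The guess for C6-H4 at the transition state, 1.58 Å, proved 0.08 Å too short. Ru4-H4 is 1.75 Å at the top of the barrier. For Ru4-H4 in the transition state the guess came to 1.84 Å, 0.09 Å too long. At the top of the barrier the angle Ru4-H4-C6 comes to 145°. Next, the tether. O3···H1 reads 1.88 Å at the top of the barrier, and N1-H1 is 1.03 Å at the top of the barrier. The angle N1-H1-O3 measures 151° at the top of the barrier. Two extra values for the notebook: at the top of the barrier O3-C6 reads 1.24 Å, and at the top of the barrier Ru4-N1 comes to 2.18 Å.

Last, the finish. The step ends at an ion pair, in which O3 is held by H1 on N1. Though it is not drawn, at the end H4 is still held by Ru4 as well. Limits to remember before reusing any of this: no bond lengths are given for the start and the end, as too few were checked. The earlier and later steps of the cycle were not computed.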